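`C/[C:1](C[C:3](=O)[NH2:9])=[CH:8]/O`

I start with the bonds. C3-C1 forms. N9-C8 forms. C3-N9 breaks. C1-C8 drops to a single bond. That is the whole ledger, so let me see what it does to the molecule.

The starting structure is `C/[C:1](C[C:3](=O)[NH2:9])=[CH:8]/O`. C1 carries a methyl group and a methylene group, and it is doubly bonded to C8, which bears the hydroxyl group. The methylene group leads on to C3, the amide carbon, and C3 holds N9. The amino group has to leave C3 and land on C8. C3 is then joined to C1. C3, the methylene carbon and C1 are now linked all round, so a three-membered ring closes in the product, with the carbonyl group still on C3. I write it down: `C[C@:1]1([C@H:8](O)[NH2:9])C[C:3]1=O`. C8 ends up with a hydroxyl group and an amino group, outside that small ring.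

Now the saddle point. The reacting atoms are C1, C3, N9 and C8, and at the transition state they form a ring of four atoms. I take that as given and move on.

How high is the climb over such a saddle point? How does the product end compare with the reactant end? And how much does each number move when the same structures are handed to another level? I need a convention before any energy. Here it is: the level is B3LYP-D3(BJ)/def2-SVP in the gas phase and the energies are given in electronic energy, unless something else is named; a barrier is counted from the minimum at the reactant end of the path.

For the geometry's own level the calculation finds a barrier in electronic energy above the minimum at the reactant end of the path at B3LYP-D3(BJ)/def2-SVP in the gas phase that comes to 74.7 kcal/mol. Across the step it has a reaction energy of 45.6 kcal/mol in electronic energy between the minima at the two ends of the path at B3LYP-D3(BJ)/def2-SVP in the gas phase.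

I go on with the neighbouring name, the one that leaves out the dispersion term. There I get a barrier in electronic energy above the minimum at the reactant end of the path at B3LYP/def2-SVP//B3LYP-D3(BJ)/def2-SVP in the gas phase that comes to 74.9 kcal/mol. Beside it stands a reaction energy of 45.6 kcal/mol in electronic energy between the minima at the two ends of the path at B3LYP/def2-SVP//B3LYP-D3(BJ)/def2-SVP in the gas phase. On the term itself, at B3LYP-D3(BJ)/def2-SVP, in electronic energy, the D3(BJ) dispersion term moves the barrier, counted from the minimum at the reactant end of the path, by 0.3 kcal/mol, which counts as about the same.

Then the next name. A single point yields a barrier in electronic energy above the minimum at the reactant end of the path at M06-2X/def2-TZVP//B3LYP-D3(BJ)/def2-SVP in the gas phase that comes to 76.8 kcal/mol. As a shift, set against B3LYP-D3(BJ)/def2-SVP, M06-2X/def2-TZVP//B3LYP-D3(BJ)/def2-SVP raises the barrier, counted from the minimum at the reactant end of the path, by 2.2 kcal/mol, both in electronic energy in the gas phase. The two ends of the step are separated by a reaction energy of 41.4 kcal/mol in electronic energy between the minima at the two ends of the path at M06-2X/def2-TZVP//B3LYP-D3(BJ)/def2-SVP in the gas phase.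

One name remains. It returns a barrier in electronic energy above the minimum at the reactant end of the path at ωB97M-V/def2-TZVP//B3LYP-D3(BJ)/def2-SVP in the gas phase that comes to 75.7 kcal/mol. For the step as a whole it has a reaction energy of 41.7 kcal/mol in electronic energy between the minima at the two ends of the path at ωB97M-V/def2-TZVP//B3LYP-D3(BJ)/def2-SVP in the gas phase. And for the shift, set against B3LYP-D3(BJ)/def2-SVP, ωB97M-V/def2-TZVP//B3LYP-D3(BJ)/def2-SVP raises the barrier, counted from the minimum at the reactant end of the path, by 1.1 kcal/mol, both in electronic energy in the gas phase.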